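Start with the drawn reactant, `COC(OC)/[CH:1]=[CH:2]/[CH:5]=[CH:8]\[CH:7]=[CH2:9]`. A chain of six carbons runs from C1 through C2, C5, C8 and C7 to C9, with three double bonds drawn along it. C9 is a plain methylene end. C1 carries a carbon that bears two methoxy groups, and nothing else hangs on the chain. The middle double bond is drawn cis. In the product `COC(OC)[C@@H:1]1[CH2:9][CH:7]=[CH:8][CH:5]=[CH:2]1` the two chain ends are joined, so a six-membered ring closes. C9-C1 forms. C9-C7, C8-C5 and C2-C1 each drop to a single bond, while C7-C8 and C5-C2 each rise to a double bond.

The forecaster reasoned that the cis middle double bond should spare the chain any isomerisation, and that the chain would only have to coil by turning about its two inner single bonds. It reasoned that this coiling would cost some energy above the stretched-out minimum. The forecaster thought the group on C1 should alter the climb only marginally, perhaps upward. For the energy balance, the forecaster argued that trading a pi bond for a sigma bond should release energy, and that lost conjugation and the ring would take some of it back.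

Quoting a barrier needs a convention: barriers are counted from the reactant at its lowest located minimum; unless something else is named they are given in electronic energy, in the gas phase, at ωB97M-V/def2-TZVP//B3LYP-D3(BJ)/def2-SVP. The ring closure then shows a barrier in electronic energy above the reactant at its lowest located minimum at ωB97M-V/def2-TZVP//B3LYP-D3(BJ)/def2-SVP in the gas phase that comes to 29.5 kcal/mol. On the height of the climb, the blind forecast of 32.0 kcal/mol for the barrier in electronic energy above the reactant at its lowest located minimum at ωB97M-V/def2-TZVP//B3LYP-D3(BJ)/def2-SVP in the gas phase was 2.5 kcal/mol too high.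

The same saddle point can be counted from another starting point. Taken from where the path itself begins, the calculation has a barrier in electronic energy above the minimum at the reactant end of the path at ωB97M-V/def2-TZVP//B3LYP-D3(BJ)/def2-SVP in the gas phase that comes to 24.3 kcal/mol.

Next comes the choice of level on unchanged geometries: with the saddle point and the minima on both sides kept as optimised at B3LYP-D3(BJ)/def2-SVP, the barrier in electronic energy above the reactant at its lowest located minimum in the gas phase comes to 26.9 kcal/mol at B3LYP-D3(BJ)/def2-SVP, 28.6 kcal/mol at B3LYP-D3(BJ)/def2-TZVP, 29.5 kcal/mol at M06-2X/def2-TZVP and 29.5 kcal/mol at ωB97M-V/def2-TZVP. In terms of shifts, set against B3LYP-D3(BJ)/def2-SVP, B3LYP-D3(BJ)/def2-TZVP//B3LYP-D3(BJ)/def2-SVP raises the barrier, counted from the reactant at its lowest located minimum, by 1.8 kcal/mol, both in electronic energy in the gas phase. Likewise, set against B3LYP-D3(BJ)/def2-SVP, M06-2X/def2-TZVP//B3LYP-D3(BJ)/def2-SVP raises the barrier, counted from the reactant at its lowest located minimum, by 2.6 kcal/mol, both in electronic energy in the gas phase.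

For the two sides of the equation, the computed result is a reaction energy in electronic energy between the separate, relaxed molecules of the two sides at ωB97M-V/def2-TZVP//B3LYP-D3(BJ)/def2-SVP in the gas phase that comes to -20.0 kcal/mol. The blind forecast of -19.0 kcal/mol for the reaction energy in electronic energy between the separate, relaxed molecules of the two sides at ωB97M-V/def2-TZVP//B3LYP-D3(BJ)/def2-SVP in the gas phase was 1.0 kcal/mol too high, which counts as a hit.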